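A: Read the reactant `CC(C)(C)OC(=O)[CH2:4][C:3](=O)[CH:6]=[N+:7]=[N-:9]` outward from C3. C3 is a ketone carbon, bonded to the diazo carbon C6 on one side and to the methylene carbon C4 on the other. C4 is bonded in turn to the carbonyl carbon of the tert-butyl ester group. C6 bears one hydrogen and the chain of N7 and N9.

B: And the other side of the arrow?

A: The step is `CC(C)(C)OC(=O)[CH2:4][C:3](=O)[CH:6]=[N+:7]=[N-:9]>>CC(C)(C)OC(=O)[CH2:4][CH:6]=[C:3]=O.[N:7]#[N:9]`. N7 and N9 leave as dinitrogen. C4-C6 forms, C4-C3 breaks and C6-N7 breaks, all in the same step. N7-N9 rises to a triple bond, C3-C6 rises to a double bond, and C3 keeps its oxygen at the end of a row of two double bonds.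

B: The methylene carbon with its ester group changes partner, then, from C3 to C6. Where were the structures found?

A: The saddle point and the minima on both sides were optimised at B3LYP-D3(BJ)/def2-SVP in the gas phase. Every other level here is a single point on those geometries.

B: Two questions stay open. How high is this saddle point at each level? And how far apart do the numbers lie from level to level?

A: Barriers are counted from the reactant at its lowest located minimum; unless something else is named they are given in electronic energy, in the gas phase, at B3LYP-D3(BJ)/def2-SVP. Take the shifts now and the barriers themselves afterwards.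

B: Begin with the basis set of the optimisation.

A: With that basis set kept, going from B3LYP-D3(BJ)/def2-SVP to B3LYP/def2-SVP//B3LYP-D3(BJ)/def2-SVP, in electronic energy in the gas phase, moves the barrier, counted from the reactant at its lowest located minimum, by 0.2 kcal/mol, which counts as about the same.

B: Now a second basis set.

A: Here going from B3LYP-D3(BJ)/def2-SVP to B3LYP/6-31G(d)//B3LYP-D3(BJ)/def2-SVP, in electronic energy in the gas phase, lowers the barrier, counted from the reactant at its lowest located minimum, by 2.9 kcal/mol (this shift includes the effect of dropping the dispersion correction).

B: Then another functional on the basis set of the optimisation.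

A: For that case, going from B3LYP-D3(BJ)/def2-SVP to PBE0-D3(BJ)/def2-SVP//B3LYP-D3(BJ)/def2-SVP, in electronic energy in the gas phase, raises the barrier, counted from the reactant at its lowest located minimum, by 5.0 kcal/mol.

B: That leaves two levels, which share one basis set.

A: Of these, going from B3LYP-D3(BJ)/def2-SVP to M06-2X/def2-TZVP//B3LYP-D3(BJ)/def2-SVP, in electronic energy in the gas phase, lowers the barrier, counted from the reactant at its lowest located minimum, by 6.5 kcal/mol. For the remaining one, going from B3LYP-D3(BJ)/def2-SVP to ωB97X-D/def2-TZVP//B3LYP-D3(BJ)/def2-SVP, in electronic energy in the gas phase, lowers the barrier, counted from the reactant at its lowest located minimum, by 5.7 kcal/mol.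

B: Those are differences. What are the barriers themselves, in the same order?

A: The saddle point starts from a barrier of 45.1 kcal/mol in electronic energy above the reactant at its lowest located minimum at B3LYP-D3(BJ)/def2-SVP in the gas phase. Next stands a barrier of 44.9 kcal/mol in electronic energy above the reactant at its lowest located minimum at B3LYP/def2-SVP//B3LYP-D3(BJ)/def2-SVP in the gas phase. With the second basis set the step has a barrier of 42.2 kcal/mol in electronic energy above the reactant at its lowest located minimum at B3LYP/6-31G(d)//B3LYP-D3(BJ)/def2-SVP in the gas phase. The other functional on the same geometries gives a barrier of 50.1 kcal/mol in electronic energy above the reactant at its lowest located minimum at PBE0-D3(BJ)/def2-SVP//B3LYP-D3(BJ)/def2-SVP in the gas phase. The pair with the shared basis set opens with a barrier of 38.6 kcal/mol in electronic energy above the reactant at its lowest located minimum at M06-2X/def2-TZVP//B3LYP-D3(BJ)/def2-SVP in the gas phase. The last entry is a barrier of 39.4 kcal/mol in electronic energy above the reactant at its lowest located minimum at ωB97X-D/def2-TZVP//B3LYP-D3(BJ)/def2-SVP in the gas phase.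

B: Now the two sides of the step, with dinitrogen gone from the ketone chain. How much energy lies between them, in the same order?

A: The step starts from a reaction energy of -22.0 kcal/mol in electronic energy between the separate, relaxed molecules of the two sides at B3LYP-D3(BJ)/def2-SVP in the gas phase. Next stands a reaction energy of -24.0 kcal/mol in electronic energy between the separate, relaxed molecules of the two sides at B3LYP/def2-SVP//B3LYP-D3(BJ)/def2-SVP in the gas phase. The second basis set brings a reaction energy of -24.6 kcal/mol in electronic energy between the separate, relaxed molecules of the two sides at B3LYP/6-31G(d)//B3LYP-D3(BJ)/def2-SVP in the gas phase. The other functional gives a reaction energy of -18.8 kcal/mol in electronic energy between the separate, relaxed molecules of the two sides at PBE0-D3(BJ)/def2-SVP//B3LYP-D3(BJ)/def2-SVP in the gas phase. The shared basis set opens with a reaction energy of -31.3 kcal/mol in electronic energy between the separate, relaxed molecules of the two sides at M06-2X/def2-TZVP//B3LYP-D3(BJ)/def2-SVP in the gas phase. The last entry is a reaction energy of -29.2 kcal/mol in electronic energy between the separate, relaxed molecules of the two sides at ωB97X-D/def2-TZVP//B3LYP-D3(BJ)/def2-SVP in the gas phase.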